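The bonds I have to deal with stand in this reaction: `C/[N:9]=[N+:2](\C)[N-:5]c1cccc(Cl)c1.FC(F)(F)[C:6]#[CH:7]>>C[N:9]1[N:2](C)[N:5](c2cccc(Cl)c2)[CH:7]=[C:6]1C(F)(F)F`. Two bonds have to be made: N9-C6 forms and N5-C7 forms. N9-N2 drops to a single bond. The triple bond C6-C7 ends as the double bond of the new ring. Nothing is cut outright. I read the left side as a chain of three nitrogens, N9, N2 and N5. N2 carries the formal positive charge and N5 the formal negative charge. N9 and N2 each carry a methyl group, and N5 carries the chlorinated benzene ring. The other molecule supplies C6 and C7. C6 bears the trifluoromethyl group and C7 bears the hydrogen. Now I count the product: N9, N2, N5, C7 and C6 close a ring of five atoms.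

As drawn, from left to right, this step is a 1,3-dipolar cycloaddition of an azimine to an alkyne.

Now the geometry. I take the saddle point and the minima on both sides as optimised at B3LYP-D3(BJ)/def2-SVP. Every other level here is a single point on those same geometries. So two questions are open. How high is this one saddle point at each level? And how far apart do the levels place it?

Unless something else is named, an energy here is an electronic energy at B3LYP-D3(BJ)/def2-SVP in the gas phase, and a barrier is counted from the separated molecules. My starting value is a 6.9 kcal/mol barrier in electronic energy above the separated molecules at B3LYP-D3(BJ)/def2-SVP in the gas phase. I leave the atoms where they are and recompute the energy. The first single point yields a 10.0 kcal/mol barrier in electronic energy above the separated molecules at PBE0-D3(BJ)/def2-TZVP//B3LYP-D3(BJ)/def2-SVP in the gas phase. Next on the same structure comes an 11.4 kcal/mol barrier in electronic energy above the separated molecules at ωB97X-D/6-311+G(d,p)//B3LYP-D3(BJ)/def2-SVP in the gas phase. The third single point yields a 13.9 kcal/mol barrier in electronic energy above the separated molecules at ωB97X-D/def2-TZVP//B3LYP-D3(BJ)/def2-SVP in the gas phase.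

Now the far end of the step, the product `CN1C(C(F)(F)F)=CN(c2cccc(Cl)c2)N1C`. Its ring is closed, and I ask what each level assigns to the whole change. I begin with the optimised structures themselves, which give a reaction energy of -63.5 kcal/mol in electronic energy between the separate, relaxed molecules of the two sides at B3LYP-D3(BJ)/def2-SVP in the gas phase. The first single point returns a reaction energy of -64.0 kcal/mol in electronic energy between the separate, relaxed molecules of the two sides at PBE0-D3(BJ)/def2-TZVP//B3LYP-D3(BJ)/def2-SVP in the gas phase. The second brings a reaction energy of -63.5 kcal/mol in electronic energy between the separate, relaxed molecules of the two sides at ωB97X-D/6-311+G(d,p)//B3LYP-D3(BJ)/def2-SVP in the gas phase. The third brings a reaction energy of -61.8 kcal/mol in electronic energy between the separate, relaxed molecules of the two sides at ωB97X-D/def2-TZVP//B3LYP-D3(BJ)/def2-SVP in the gas phase.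

Back to the saddle point, this time as differences. I hold each single point against my starting value, in the order I took them. Going from B3LYP-D3(BJ)/def2-SVP to PBE0-D3(BJ)/def2-TZVP//B3LYP-D3(BJ)/def2-SVP, in electronic energy in the gas phase, raises the barrier, counted from the separated molecules, by 3.1 kcal/mol. On to the second single point. Going from B3LYP-D3(BJ)/def2-SVP to ωB97X-D/6-311+G(d,p)//B3LYP-D3(BJ)/def2-SVP, in electronic energy in the gas phase, raises the barrier, counted from the separated molecules, by 4.5 kcal/mol. And the third. Going from B3LYP-D3(BJ)/def2-SVP to ωB97X-D/def2-TZVP//B3LYP-D3(BJ)/def2-SVP, in electronic energy in the gas phase, raises the barrier, counted from the separated molecules, by 7.0 kcal/mol.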